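Start with the drawing and ask what sits on the atoms that react: `C[C-:2]([CH:5]=[CH2:4])[N+:7](c1cc(F)cc(F)c1)=[CH2:6]>>C[C:2]1=[CH:5][CH2:4][CH2:6][N:7]1c1cc(F)cc(F)c1`. On the left, C2 carries the formal negative charge, a methyl group and a vinyl group, whose inner carbon is C5 and whose methylene end is C4. C2 is also bonded to N7, which carries the formal positive charge and a phenyl ring with two fluorine atoms. N7 is double-bonded to a second methylene end, C6. What must change on the way to the right-hand side? C6-C4 forms, and the product holds a five-membered ring. In the same step, C5-C4 drops to a single bond, N7-C6 drops to a single bond, and C2-C5 rises to a double bond. The step drawn here, read from left to right, is a 1,5-electrocyclisation of a C-vinyl azomethine ylide.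

So what is open? How high is the climb to the saddle point? And which number do you mean when you say "the barrier"? You need a convention before you can answer. What follows is electronic energy at ωB97M-V/def2-TZVP on geometries from B3LYP-D3(BJ)/def2-SVP in the gas phase, with each barrier counted from the reactant at its lowest located minimum, wherever nothing else is named. On that footing, the climb comes out as a 9.0 kcal/mol barrier above the reactant at its lowest located minimum, in electronic energy at ωB97M-V/def2-TZVP//B3LYP-D3(BJ)/def2-SVP in the gas phase.

Now walk through the kinds of energy, keeping the same saddle point. With zero-point energy you have a 9.0 kcal/mol barrier above the reactant at its lowest located minimum, in electronic energy with zero-point energy at ωB97M-V/def2-TZVP//B3LYP-D3(BJ)/def2-SVP in the gas phase. Enthalpy brings you to an 8.5 kcal/mol barrier above the reactant at its lowest located minimum, in enthalpy at ωB97M-V/def2-TZVP//B3LYP-D3(BJ)/def2-SVP in the gas phase. Free energy comes next, with a 9.9 kcal/mol barrier above the reactant at its lowest located minimum, in free energy (harmonic, 1 atm) at ωB97M-V/def2-TZVP//B3LYP-D3(BJ)/def2-SVP in the gas phase.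

What about the soft vibrations? The treatment of low modes after Grimme places the entropy of each vibration between that of a harmonic oscillator and that of a free rotor, the softer vibrations lying closer to the rotor, while zero-point energy and enthalpy stay harmonic. Applied here, it gives a 9.6 kcal/mol barrier above the reactant at its lowest located minimum, in free energy (low modes after Grimme, 1 atm) at ωB97M-V/def2-TZVP//B3LYP-D3(BJ)/def2-SVP in the gas phase. And the standard state? The harmonic treatment now gives a 9.9 kcal/mol barrier above the reactant at its lowest located minimum, in free energy (harmonic, 1 M) at ωB97M-V/def2-TZVP//B3LYP-D3(BJ)/def2-SVP in the gas phase. The treatment of low modes gives a 9.6 kcal/mol barrier above the reactant at its lowest located minimum, in free energy (low modes after Grimme, 1 M) at ωB97M-V/def2-TZVP//B3LYP-D3(BJ)/def2-SVP in the gas phase.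

Next, keep the geometries and vary the level: one set of structures, the saddle point and the minima on both sides as optimised at B3LYP-D3(BJ)/def2-SVP, gives a barrier in electronic energy above the reactant at its lowest located minimum in the gas phase of 10.4 kcal/mol at B3LYP-D3(BJ)/def2-SVP, 11.1 kcal/mol at B3LYP-D3(BJ)/def2-TZVP, 10.3 kcal/mol at M06-2X/6-311+G(d,p) and 9.0 kcal/mol at ωB97M-V/def2-TZVP. How does each level stand against the one that supplied the geometries? In electronic energy in the gas phase, the change from B3LYP-D3(BJ)/def2-SVP to B3LYP-D3(BJ)/def2-TZVP//B3LYP-D3(BJ)/def2-SVP moves the barrier, counted from the reactant at its lowest located minimum, by 0.7 kcal/mol: the two values count as about the same. For the other functional, in electronic energy in the gas phase, the change from B3LYP-D3(BJ)/def2-SVP to M06-2X/6-311+G(d,p)//B3LYP-D3(BJ)/def2-SVP moves the barrier, counted from the reactant at its lowest located minimum, by 0.1 kcal/mol: the two values count as about the same.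

What do continuum models do to the barrier? Take one solvent and then the other. At B3LYP-D3(BJ)/def2-SVP, in electronic energy, a conductor-like polarizable continuum model of acetonitrile in place of the gas phase moves the barrier, counted from the reactant at its lowest located minimum, by 0.2 kcal/mol: the two values count as about the same. With the second model of that solvent, at B3LYP-D3(BJ)/def2-SVP, in electronic energy, the SMD (solvation model based on density) continuum model of acetonitrile in place of the gas phase moves the barrier, counted from the reactant at its lowest located minimum, by 0.1 kcal/mol: the two values count as about the same. Turning to the other solvent, at B3LYP-D3(BJ)/def2-SVP, in electronic energy, a conductor-like polarizable continuum model of toluene in place of the gas phase moves the barrier, counted from the reactant at its lowest located minimum, by 0.1 kcal/mol: the two values count as about the same. Its second model completes the set: at B3LYP-D3(BJ)/def2-SVP, in electronic energy, the SMD (solvation model based on density) continuum model of toluene in place of the gas phase moves the barrier, counted from the reactant at its lowest located minimum, by 0.1 kcal/mol: the two values count as about the same.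

Where does the step lead? The path shows a reaction energy of -48.9 kcal/mol between the minima at the two ends of the path, in electronic energy at B3LYP-D3(BJ)/def2-SVP in the gas phase. The same path shows a reaction energy of -54.7 kcal/mol between the minima at the two ends of the path, in electronic energy at ωB97M-V/def2-TZVP//B3LYP-D3(BJ)/def2-SVP in the gas phase.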